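Which groups sit on the reacting atoms of `CCOC(=O)/[CH:3]=[CH:4]\[O:8][CH2:7][C:1]#[CH:6]>>CCOC(=O)[C@H:3]([CH:6]=[C:1]=[CH2:7])[CH:4]=[O:8]`? C3 carries one hydrogen and the ethyl ester group, attached through its carbonyl carbon, and C3 is doubly bonded to C4. C4 carries one hydrogen and the oxygen O8. On its other side O8 is joined to the methylene carbon C7. C7 is bonded to C1, which carries no hydrogen, and C1 is triply bonded to C6, which carries one hydrogen at the open end of the chain. Among the six reacting atoms, C3 alone bears a group other than hydrogen.

The step drawn here, read from left to right, is a propargyl Claisen-type [3,3]-sigmatropic rearrangement to an allene.

Which bonds form and which break? A new bond joins C3 to C6, so C3-C6 forms. O8-C7 breaks. The three-carbon unit C7, C1, C6 thus leaves O8 at its methylene end and is attached to C3 at its other end.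

What becomes of the bonds between these two? C3-C4 drops to a single bond. C4-O8 rises to a double bond, so C4 and O8 make up an aldehyde group in the product. C7-C1 rises to a double bond. C1-C6, a triple bond in the reactant, is a double bond in the product. The carbons C6, C1 and C7 therefore form an allene, with C1 at its centre and C7 as its methylene end.

What does C3 bear in the product? It has four different substituents as drawn: one hydrogen, the ethyl ester group, the aldehyde group and the allene through C6. C3 is thus a stereocentre, and the ester group stays on it throughout the step.

Which atoms make up the ring of the saddle point? C3, C4, O8, C7, C1 and C6 are the reacting atoms, and at the saddle point they form a ring of six atoms.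

How far have C3-C6 and O8-C7 come at that saddle point, and where does this step stand among its like?

How far a bond has come means the share that it has made of its change in Wiberg bond order between the path's two ends; energies are electronic, at B3LYP-D3(BJ)/def2-SVP, in the gas phase, counted from the minimum at the reactant end of the path. The step has a barrier of 25.5 kcal/mol and a reaction energy of -21.1 kcal/mol. The saddle point has C3-C6 at 2.13 Å (bond order 0.36) and O8-C7 at 1.78 Å (bond order 0.52).

There the two forming and breaking bonds have come 40% of their way on the mean; in its class, 206 steps computed alike, the median is 39% and eight of ten lie between 35% and 40%: this step lies at the upper edge of that span, within a point of its end. Of these steps the half with a reaction energy of -23.6 kcal/mol or under has its saddle points at a median of 38%, the other half at 40%: in this class the bonds have come less far at the saddle points of the more downhill steps; this step is of the less downhill half. Three classes, computed alike and ordered by their median reaction energies, each with that median and, behind it, the median of how far the bonds have come at its saddle points: 72 steps of the kind a 1,3-dipolar cycloaddition of a nitrile oxide to a thiocarbonyl group: -35.0 kcal/mol, 23%; this step's own class, 206 steps: -23.6 kcal/mol, 39%; 509 steps of the kind a Cope rearrangement: -2.0 kcal/mol, 49%. On a next step of this step's class allow for 4 points to either side of the class's median: eight of ten or more of its steps lie within that; less far the more downhill that next step is. At the more reliable ωB97M-V/def2-TZVP the median reaction energy for the 1,3-dipolar cycloaddition of a nitrile oxide to a thiocarbonyl group would be about -45 kcal/mol in place of -35.0 kcal/mol.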